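`Clc1ccc([N:7]=[N+:4]=[N-:6])cc1.C[C:9]#[CH:1]>>C[c:9]1[n:6][n:4][n:7](-c2ccc(Cl)cc2)[cH:1]1`

`CC(C)[N:7]=[N+:4]=[N-:6].C[C:9]#[CH:1]>>CC(C)[n:7]1[n:4][n:6][c:9](C)[cH:1]1`

The pair shown is made of two reactions of a single class: each time, from left to right as drawn, a 1,3-dipolar cycloaddition of an azide to an alkyne.

One change between the two: the group on N7. The 4-chlorophenyl member has a 4-chlorophenyl group there, the isopropyl member an isopropyl group. Left-hand side, each member: two separate molecules, an organic azide with the chain N7, N4, N6, and the alkyne with its triple bond C1-C9, where C9 carries the methyl group and C1 the hydrogen. Right-hand side, each member: one molecule, built on a five-membered ring of three nitrogens and two carbons. Reading round it from the substituted nitrogen: N7, N4, N6, C9, C1, back to N7. New on the right, for both members: two bonds, N7-C1 and N6-C9. Nothing is gone: every pair of atoms bonded on the left is still bonded on the right, though C1-C9 is drawn as a triple bond and N4-N6 and N4-N7 as plain double bonds on the left alone; on the right all belong to the ring. Now the changed group: it is bonded directly to N7, so it sits on an atom whose bonds change, on both sides, the azide end on the left and a ring nitrogen on the right. In the 4-chlorophenyl group the chlorine is further off, on the ring carbon opposite the one bonded to N7.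

The reaction energies compared are electronic ones, for the gas phase; one definition serves both members: right-hand side less left-hand side, taken between the separate, relaxed molecules of the two sides; lower means more negative or less positive, and a lower member is named only where the two differ by more than 1.0 kcal/mol; reactants and products keep the structures optimised at B3LYP-D3(BJ)/def2-SVP, at whichever level their energy is computed.

At B3LYP-D3(BJ)/def2-SVP the reaction energy of the 4-chlorophenyl member is -70.1 kcal/mol and that of the isopropyl member -73.6 kcal/mol: the isopropyl member is lower in reaction energy by 3.5 kcal/mol.

At B3LYP-D3(BJ)/def2-TZVP, -63.1 kcal/mol is computed as the reaction energy of the 4-chlorophenyl member, -65.7 kcal/mol as that of the isopropyl member: a difference of 2.6 kcal/mol, and the isopropyl member lies lower.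

On paper, the isopropyl member's reaction forwards and the 4-chlorophenyl member's backwards add up to an exchange, whose energy is the isopropyl member's reaction energy less the 4-chlorophenyl member's.

Putting B3LYP-D3(BJ)/def2-TZVP in place of B3LYP-D3(BJ)/def2-SVP shifts the 4-chlorophenyl member's reaction energy by +7.0 kcal/mol and the isopropyl member's by +7.9 kcal/mol; the difference between the two changes by 0.9 kcal/mol, from -3.5 kcal/mol to -2.6 kcal/mol.

For this class the count runs over 697 pairs, which draw on 504 reactions: by size, reaction energies shift by 8.3 kcal/mol in the median and differences change by 0.5 kcal/mol; eight in ten differences change by no more than 0.9 kcal/mol; of 438 pairs with a lower member at B3LYP-D3(BJ)/def2-SVP, that member is still the lower at B3LYP-D3(BJ)/def2-TZVP in 390, the other one in none, and the call is too close in 48; the pairs counted for the class include this pair.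

If a pair is a new one of this class, the difference at B3LYP-D3(BJ)/def2-TZVP can be put equal to the one at B3LYP-D3(BJ)/def2-SVP, a rule that is off by 0.9 kcal/mol or less eight times out of ten; the lower member stays the lower in 390 of 438 pairs that can be ranked; for a single reaction energy the median shift is 8.3 kcal/mol: at least twice a difference's 0.5 kcal/mol; the counts compare one setting with the other and give no verdict on either level.

This pair's own difference changes by 0.9 kcal/mol between the two settings, within the rule's 0.9 kcal/mol; the isopropyl member stays the lower member, at B3LYP-D3(BJ)/def2-SVP and at B3LYP-D3(BJ)/def2-TZVP.

How often such an estimate holds was counted on some computed cases of the class; for further cases it may hold less often.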